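Bonds to make and break, by label, in `[CH:3]#[N+:5][NH-:1].N#CC1=CC(=O)[CH:9]=[CH:2]C1=O>>N#CC1=CC(=O)[C@@H:9]2[CH:3]=[N:5][NH:1][C@@H:2]2C1=O`: C3-C9 and N1-C2 are new, no bond breaks as drawn, and C9-C2 drops to a single bond. As drawn, from left to right, this step is a 1,3-dipolar cycloaddition of a nitrile imine to an alkene. On the left, the nitrile imine is a three-atom chain: C3 carries one hydrogen and a triple bond to N5, N5 carries the formal plus charge, and N1 carries one hydrogen and the formal minus charge. Its partner is a cyano-substituted benzoquinone, a six-membered ring with two ketone carbonyls opposite each other and two ring double bonds. C9 and C2 are the two ends of the double bond without the cyano group. Each carries one hydrogen and is bonded to a ring carbonyl carbon, and the carbonyl on C2 is the one next to the cyano-bearing carbon. On the right, C3, N5, N1, C2 and C9 make up a five-membered ring, fused to the six-membered ring along C9-C2. In that ring C3-N5 is a double bond, and the product has no formal charges. C9 and C2 are drawn as stereocentres, each with a defined configuration. Reaction energies are differences between the separate, relaxed molecules of the two sides; both levels are run on one set of geometries, from B3LYP-D3(BJ)/def2-SVP; electronic energies in the gas phase are used throughout. This step's reaction energy is -50.9 kcal/mol at B3LYP/def2-SVP and -57.2 kcal/mol at B3LYP-D3(BJ)/def2-SVP: the reaction energy shifts by -6.3 kcal/mol. Over 323 counted steps of this class, the median shift is -7.1 kcal/mol, with eight of ten between -9.2 kcal/mol and -5.6 kcal/mol; among those counted, this step lies inside that span. As to a further step of the class, the estimate of the reaction energy at B3LYP-D3(BJ)/def2-SVP is the value at B3LYP/def2-SVP less 7.1 kcal/mol, with a margin of 2.1 kcal/mol (how far the span above reaches from its median); the margin tells how well the one level can stand in for the other in this class, not how accurate either is. For this step the rule yields -50.9 kcal/mol less 7.1 kcal/mol, that is -58.0 kcal/mol, against -57.2 kcal/mol at B3LYP-D3(BJ)/def2-SVP; 0.8 kcal/mol apart, inside the margin.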